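The nitro ring, the chloro hydrazone arm and the methyl ester stay as they are on both sides. I look at the step: `[Pd:4]([C@H:1]([CH2:5]c1cc(ccc1/C(=N/Nc1ccccc1)Cl)[N+](=O)[O-])C(OC)=O)(<-[C:3]1N(C=CN1c1c(C(C)C)cccc1C(C)C)c1c(cccc1C(C)C)C(C)C)[Br:2]>>[PdH:4]<-1(<-[CH:5](=[CH:1]1C(OC)=O)c1cc(ccc1/C(Cl)=N/Nc1ccccc1)[N+](=O)[O-])([Br:2])<-[C:3]1N(C=CN1c1c(C(C)C)cccc1C(C)C)c1c(C(C)C)cccc1C(C)C` The step is a beta-hydride elimination at palladium. In the starting complex Pd4 bears a bis(diisopropylphenyl) imidazolylidene carbene and bromide. Both geometries and energies rest on OrbMol v2 (a neural network potential). As drawn, Pd4-H5 forms, and C5-H5 breaks; C5 joins Pd4 as part of the bound alkene. The drawing leaves it out, but at the start H5 and C5 are already held by Pd4, an agostic contact.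

The forecaster, who saw the kind of step, the drawing and a short note on the start and no number, judged the start well prepared, with the C5-H5 bond already resting on the open site across from bromide and most of the cost of approach paid. It reasoned that only a short slide of H5 from C5 onto Pd4 remained, with C5 rotating in to hold the metal side-on. It judged that the strong carbene donor across from C1 loosened the Pd4-C1 bond, and that bromide, a weak partner across from the incoming hydrogen, would accept H5 readily. It weighed a neutral metal, less electrophilic than a cationic one and likely to push the barrier up a little, against a benzylic C5 whose nitro-bearing aryl group made H5 somewhat more acidic and helped the growing alkene. It thought the ester on C1 made the new alkene a good acceptor from palladium and the hydride-alkene product reachable, though probably slightly uphill, while the diisopropylphenyl arms crowded the metal but scarcely changed along so short a path. It therefore settled on a small barrier and a fairly late saddle point, reasoning that such steps tend to be near level or uphill, with Pd4-H5 almost a full bond and C5-H5 heavily stretched.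

Now the calculation. OrbMol v2 aims to copy ωB97M-V/def2-TZVPD, and a small network trained at this level on similar steps corrected its electronic energies. I take the energies next. Barriers start from the starting form, as gas-phase electronic energy, unless said otherwise. I find a barrier of 2.6 kcal/mol in electronic energy. The barrier is that of a single starting conformer. The guess for the barrier in electronic energy, 6.0 kcal/mol, was 3.4 kcal/mol too high. I also find a barrier of 1.4 kcal/mol in free energy (298 K, one atmosphere, Grimme's treatment of low modes). Thermal terms were taken from the uncorrected potential. Electronic energies hold no zero-point energy, and a hydrogen moves in this step. Where does the step end? The end lies at -0.8 kcal/mol in electronic energy against the start, which counts as level. In free energy at 298 K the end lies at -0.8 kcal/mol against the start. In one direction, forward or back, the barrier lies near the method's error.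

How far has H5 left C5? In the starting form C5-H5 is 1.21 Å, at the top of the barrier 1.64 Å. For C5-H5 in the transition state the guess came to 1.50 Å, 0.14 Å too short. Has the metal taken H5 yet? Pd4-H5 is 1.54 Å at the top of the barrier and 1.52 Å in the final form. The forecast of 1.57 Å for Pd4-H5 at the saddle was 0.03 Å too long. What does C5 do on the metal? Pd4-C5 is 2.28 Å in the starting form and 2.23 Å at the top of the barrier. And C1? Pd4-C1 moves from 2.04 Å in the starting form to 2.14 Å at the top of the barrier and to 2.25 Å in the final form. In the starting form C1-C5 is 1.48 Å, at the top of the barrier 1.41 Å, in the final form 1.37 Å. How does the rest of the shell respond? Pd4-Br2 is 2.44 Å in the starting form, 2.51 Å at the top of the barrier and 2.56 Å in the final form. At the top of the barrier Pd4-C3 reads 2.08 Å; it is 2.11 Å in the starting form and 2.03 Å in the final form. What about the arrangement around the metal? At the start C1 stands across Pd4 from C3, at the end the former H5 from Br2; rearranged forms were left out. Which way do the groups point? At the end the two groups on the bound alkene stand on opposite sides of the double bond.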